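How high is the barrier of this step, and how far does the number differ from one level to another?

Begin with the ring of six reacting atoms at the saddle point, the ring in which the bonds change, and read it off the reaction as drawn: `Cl/[CH:4]=[CH:3]/[CH:1]=[CH2:8].CC(C)C(=O)[CH:5]=[CH2:7]>>CC(C)C(=O)[C@@H:5]1[C@@H:4](Cl)[CH:3]=[CH:1][CH2:8][CH2:7]1`. Four of its atoms come from `[CH2:8]=[CH:1]/[CH:3]=[CH:4]/Cl`: C4, which carries the chlorine, then C3, C1 and the methylene end C8. The other two come from `[CH2:7]=[CH:5]C(=O)C(C)C`: C5, which carries the carbonyl group, and the methylene end C7. Two bonds form, C8-C7 and C4-C5, and they join the two molecules at both ends. C1-C3 rises to a double bond. C8-C1 drops to a single bond, C3-C4 drops to a single bond and C7-C5 drops to a single bond. The carbon-chlorine bond and the carbonyl group are drawn alike on both sides.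

As drawn, from left to right, this step is a Diels-Alder reaction.

The transition state on this path is exo, with the ketone's carbonyl group s-cis to the reacting double bond beside it. It and the minima on both sides were optimised at B3LYP-D3(BJ)/def2-SVP, and every other level in this answer is a single point on those geometries. What barrier and what reaction energy does each level give? What shift separates each one from the geometry's own level?

The level is B3LYP-D3(BJ)/def2-SVP in the gas phase, the energies are given in electronic energy and a barrier is counted from the separated molecules, unless something else is named.

Take the geometry's own level to begin with. The step has a barrier of 6.7 kcal/mol in electronic energy above the separated molecules at B3LYP-D3(BJ)/def2-SVP in the gas phase. The reaction comes with a -47.8 kcal/mol reaction energy in electronic energy between the separate, relaxed molecules of the two sides at B3LYP-D3(BJ)/def2-SVP in the gas phase.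

Now take the other levels one at a time, with the two that share a basis set side by side. Start with B3LYP/6-31G(d). Its single point gives a barrier of 18.1 kcal/mol in electronic energy above the separated molecules at B3LYP/6-31G(d)//B3LYP-D3(BJ)/def2-SVP in the gas phase. For the reaction, the step comes out with a -38.2 kcal/mol reaction energy in electronic energy between the separate, relaxed molecules of the two sides at B3LYP/6-31G(d)//B3LYP-D3(BJ)/def2-SVP in the gas phase. How large is the shift for the barrier? From B3LYP-D3(BJ)/def2-SVP to B3LYP/6-31G(d)//B3LYP-D3(BJ)/def2-SVP the barrier, counted from the separated molecules, rises by 11.4 kcal/mol; both barriers are in electronic energy in the gas phase.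

Keep that basis set and turn to M06-2X/6-31G(d). This single point yields a barrier of 10.7 kcal/mol in electronic energy above the separated molecules at M06-2X/6-31G(d)//B3LYP-D3(BJ)/def2-SVP in the gas phase. The two sides of the step come with a -52.7 kcal/mol reaction energy in electronic energy between the separate, relaxed molecules of the two sides at M06-2X/6-31G(d)//B3LYP-D3(BJ)/def2-SVP in the gas phase. And the shift for the barrier? From B3LYP-D3(BJ)/def2-SVP to M06-2X/6-31G(d)//B3LYP-D3(BJ)/def2-SVP the barrier, counted from the separated molecules, rises by 4.0 kcal/mol; both barriers are in electronic energy in the gas phase.

The remaining level has a basis set of its own: ωB97X-D/def2-TZVP. On the same geometries the step has a barrier of 15.4 kcal/mol in electronic energy above the separated molecules at ωB97X-D/def2-TZVP//B3LYP-D3(BJ)/def2-SVP in the gas phase. The reaction comes with a -47.7 kcal/mol reaction energy in electronic energy between the separate, relaxed molecules of the two sides at ωB97X-D/def2-TZVP//B3LYP-D3(BJ)/def2-SVP in the gas phase. What shift belongs to this barrier? From B3LYP-D3(BJ)/def2-SVP to ωB97X-D/def2-TZVP//B3LYP-D3(BJ)/def2-SVP the barrier, counted from the separated molecules, rises by 8.7 kcal/mol; both barriers are in electronic energy in the gas phase.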